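`N#CC[C:5]#[C:6][CH2:4][O:2][S:3]c1ccccc1`

What sits on the reacting atoms? C5 carries a cyanomethyl group and a triple bond to C6. C6 is bonded to C4, a methylene carbon, and C4 holds O2. O2 is bonded to S3, and S3 carries a phenyl ring. The step as drawn is `N#CC[C:5]#[C:6][CH2:4][O:2][S:3]c1ccccc1>>N#CC[C:5](=[C:6]=[CH2:4])[S@:3](c1ccccc1)=[O:2]`. The step drawn here, read from left to right, is a [2,3]-sigmatropic rearrangement of a propargylic sulfenate to an allenyl sulfoxide.

Which bonds must change? In the drawing C5-S3 forms and C4-O2 breaks. C6-C4 rises to a double bond and O2-S3 rises to a double bond, while the triple bond C5-C6 becomes a double bond. An allene then spans C5, C6 and C4, and S3 is a sulfoxide sulfur. At the transition state the reacting atoms form a ring of five atoms.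

How hard should that be? From the structures one would expect the sulfur lone pair to attack C5 readily. The forecaster reasoned that the weak sulfur-oxygen single bond should turn into a strong double bond as the new bond to carbon forms. It expected the cyanomethyl group to leave the barrier near the intrinsic value for this family of reactions. The forecaster judged that the gain from the sulfoxide should outweigh the cost of turning an alkyne into an allene, and that the step should be downhill.

What does the calculation say? Here the level is ωB97M-V/def2-TZVP//B3LYP-D3(BJ)/def2-SVP in the gas phase, energies are told in electronic energy and a barrier is measured from the reactant at its lowest located minimum, save where something else is named. For the climb to the saddle point the calculation gives a 22.1 kcal/mol barrier at ωB97M-V/def2-TZVP//B3LYP-D3(BJ)/def2-SVP in the gas phase, in electronic energy, above the reactant at its lowest located minimum. The blind forecast of 22.0 kcal/mol for the barrier in electronic energy above the reactant at its lowest located minimum at ωB97M-V/def2-TZVP//B3LYP-D3(BJ)/def2-SVP in the gas phase came out 0.1 kcal/mol too low, which counts as a hit.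

From where is the barrier counted? The path itself begins at a minimum of its own. Counted from there, the step shows a 22.1 kcal/mol barrier at ωB97M-V/def2-TZVP//B3LYP-D3(BJ)/def2-SVP in the gas phase, in electronic energy, above the minimum at the reactant end of the path.

What do other levels make of the same saddle point? On the geometries optimised at B3LYP-D3(BJ)/def2-SVP, the saddle point's and those of the minima on both sides, the barrier in electronic energy above the reactant at its lowest located minimum in the gas phase comes to 20.5 kcal/mol at B3LYP-D3(BJ)/def2-SVP, 18.7 kcal/mol at B3LYP-D3(BJ)/6-31G(d), 14.9 kcal/mol at B3LYP-D3(BJ)/def2-TZVP, 26.9 kcal/mol at ωB97X-D/def2-SVP and 22.1 kcal/mol at ωB97M-V/def2-TZVP. One at a time, in electronic energy in the gas phase, the change from B3LYP-D3(BJ)/def2-SVP to B3LYP-D3(BJ)/6-31G(d)//B3LYP-D3(BJ)/def2-SVP lowers the barrier, counted from the reactant at its lowest located minimum, by 1.8 kcal/mol. Next, in electronic energy in the gas phase, the change from B3LYP-D3(BJ)/def2-SVP to B3LYP-D3(BJ)/def2-TZVP//B3LYP-D3(BJ)/def2-SVP lowers the barrier, counted from the reactant at its lowest located minimum, by 5.6 kcal/mol. For the third of these comparisons, in electronic energy in the gas phase, the change from B3LYP-D3(BJ)/def2-SVP to ωB97X-D/def2-SVP//B3LYP-D3(BJ)/def2-SVP raises the barrier, counted from the reactant at its lowest located minimum, by 6.4 kcal/mol.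

Where does the step lead? The path ends with a -2.4 kcal/mol reaction energy at ωB97M-V/def2-TZVP//B3LYP-D3(BJ)/def2-SVP in the gas phase, in electronic energy, between the minima at the two ends of the path. The two ends also show a 6.3 kcal/mol reaction energy at B3LYP-D3(BJ)/def2-SVP in the gas phase, in electronic energy, between the minima at the two ends of the path. The step also has a -5.7 kcal/mol reaction energy at ωB97M-V/def2-TZVP//B3LYP-D3(BJ)/def2-SVP in the gas phase, in electronic energy, between the reactant and the product, each at its lowest located minimum. The blind forecast of -17.0 kcal/mol for the reaction energy in electronic energy between the reactant and the product, each at its lowest located minimum at ωB97M-V/def2-TZVP//B3LYP-D3(BJ)/def2-SVP in the gas phase came out 11.3 kcal/mol too low.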